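The reaction as drawn is `CC[C:9]#[N+:6][N-:3]C.Fc1cc(F)cc([C:1]#[N:7])c1>>CC[c:9]1[n:6][n:3](C)[c:1](-c2cc(F)cc(F)c2)[n:7]1`. On the left-hand partner, C9 carries an ethyl group and sits next to the positively charged N6, while N3, the negatively charged end, carries a methyl group. On the other molecule, C1 is the cyano carbon, attached to a phenyl ring with two fluorines, and N7 is the cyano nitrogen. C9-N7 forms and N3-C1 forms. The product has a five-membered ring, and the ethyl group, the methyl group and the fluorinated ring all stay on it as substituents.

The step drawn here, read from left to right, is a 1,3-dipolar cycloaddition of a nitrile imine to a cyano group.

How high is the climb to get there? What does that same saddle point cost when it is quoted in another kind of energy? And where does the step end up?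

Start with the bare electronic energy. The setting, unless another is named: electronic energy, ωB97M-V/def2-TZVP//B3LYP-D3(BJ)/def2-SVP, the gas phase, with a barrier measured from the separated molecules. The calculation places the saddle point at a barrier of 3.8 kcal/mol in electronic energy above the separated molecules at ωB97M-V/def2-TZVP//B3LYP-D3(BJ)/def2-SVP in the gas phase. With zero-point energy included, the figure becomes a barrier of 4.7 kcal/mol in electronic energy with zero-point energy above the separated molecules at ωB97M-V/def2-TZVP//B3LYP-D3(BJ)/def2-SVP in the gas phase.

Enthalpy is the next kind of energy. The enthalpy of activation is the heat content of the saddle point minus that of the starting molecules, at constant pressure and with their vibrations and thermal motion counted in. For this saddle point the computed figure is a barrier of 4.4 kcal/mol in enthalpy above the separated molecules at ωB97M-V/def2-TZVP//B3LYP-D3(BJ)/def2-SVP in the gas phase.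

Then comes free energy. In the harmonic treatment the climb comes out as a barrier of 17.1 kcal/mol in free energy (harmonic, 1 atm) above the separated molecules at ωB97M-V/def2-TZVP//B3LYP-D3(BJ)/def2-SVP in the gas phase. Going from electronic energy to free energy (harmonic, 1 atm) at B3LYP-D3(BJ)/def2-SVP in the gas phase raises the barrier, counted from the separated molecules, by 13.3 kcal/mol. Handling the low modes after Grimme gives a barrier of 18.2 kcal/mol in free energy (low modes after Grimme, 1 atm) above the separated molecules at ωB97M-V/def2-TZVP//B3LYP-D3(BJ)/def2-SVP in the gas phase.

A chemist weighing out reagents thinks in concentrations. That brings up the standard state. The harmonic treatment then comes to a barrier of 15.2 kcal/mol in free energy (harmonic, 1 M) above the separated molecules at ωB97M-V/def2-TZVP//B3LYP-D3(BJ)/def2-SVP in the gas phase. The low modes after Grimme come to a barrier of 16.3 kcal/mol in free energy (low modes after Grimme, 1 M) above the separated molecules at ωB97M-V/def2-TZVP//B3LYP-D3(BJ)/def2-SVP in the gas phase.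

That leaves the end of the path, with the ring closed. The step has a reaction energy that comes to -81.5 kcal/mol in electronic energy between the minima at the two ends of the path at ωB97M-V/def2-TZVP//B3LYP-D3(BJ)/def2-SVP in the gas phase. It also has a reaction energy that comes to -76.4 kcal/mol in electronic energy between the minima at the two ends of the path at B3LYP-D3(BJ)/def2-SVP in the gas phase.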